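`C[N:1]=[N+:3]=[N-:5].COC[C:8](C(=O)OC)=[CH2:6]`

The bonds to make are N1-C8 and N5-C6, and both are read from the reaction as drawn: `C[N:1]=[N+:3]=[N-:5].COC[C:8](C(=O)OC)=[CH2:6]>>COC[C@@:8]1(C(=O)OC)[N:1](C)[N:3]=[N:5][CH2:6]1`. The step drawn here, read from left to right, is a 1,3-dipolar cycloaddition of an azide to an alkene.

What are the two molecules on the left? The azide is methyl azide, `C[N:1]=[N+:3]=[N-:5]`, a chain of three nitrogens: N1 carries the methyl group, N3 has a formal positive charge and N5 a formal negative charge. The alkene `[CH2:6]=[C:8](COC)C(=O)OC` has its double bond between C8 and C6. C6 is a methylene end, and C8 carries a methyl ester group and a methoxymethyl group.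

Which end meets which? N1 is the azide end that meets C8, and N5 is the azide end that meets C6.

What becomes of the bonds already there? N1-N3 drops to a single bond, and C8-C6 drops to a single bond. No bond breaks outright.

What stands on the right? The product, `COC[C@:8]1(C(=O)OC)[CH2:6][N:5]=[N:3][N:1]1C`, is one molecule with a ring of five atoms, running N1, N3, N5, C6, C8. The ring's double bond lies between N3 and N5, and neither of these atoms bears a formal charge. N1 has the methyl group and two ring neighbours. C8 has four different neighbours, and the product is drawn with one configuration at this centre.

Only the level of the energy changes: the geometries are those of B3LYP-D3(BJ)/def2-SVP; electronic energies in the gas phase are used throughout; each reaction energy is taken between the separate, relaxed molecules of the two sides. This step's reaction energy reads -27.0 kcal/mol at B3LYP-D3(BJ)/def2-SVP and -29.6 kcal/mol at ωB97M-V/def2-TZVP; the shift is -2.6 kcal/mol. Over 636 counted steps of this class, the median shift is -2.8 kcal/mol and eight of ten fall between -3.9 kcal/mol and -1.6 kcal/mol; this step is among those counted and lies inside that span. Given a further step of the class, the estimate of the reaction energy at ωB97M-V/def2-TZVP is the value at B3LYP-D3(BJ)/def2-SVP less 2.8 kcal/mol, usually to within 1.2 kcal/mol (how far the span above reaches from its median); the margin is on the shift between the two levels alone, not on how accurate either level is. Worked on this step, -27.0 kcal/mol less 2.8 kcal/mol makes -29.8 kcal/mol; the value computed at ωB97M-V/def2-TZVP is -29.6 kcal/mol; 0.2 kcal/mol apart, inside the margin.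

How often such an estimate holds was counted on some computed cases of the class; for further cases it may hold less often.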